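`C=[C:9](C)[NH:8][CH:2]=[O:1]`

Four atoms, C9, N8, C2 and O1, make up the ring in which the bonds change at the saddle point of this rearrangement: `C=[C:9](C)[NH:8][CH:2]=[O:1]>>[H]/[N:8]=[CH:2]/[O:1][C:9](=C)C`. A carbon-oxygen bond forms, a carbon-nitrogen bond breaks, a carbon-nitrogen single bond becomes a double bond and a carbon-oxygen double bond becomes a single bond: this pattern the step shares with the other members of its class, steps that start from one molecule, all from two public data sets, all recomputed at one level. The class takes in which changing bonds share an atom and leaves out all else in a structure; in size the members go up to 10 non-hydrogen atoms. The reactant is a secondary formamide whose nitrogen carries an isopropenyl group. N8 bears one hydrogen and joins two carbons: C2, the formyl carbon, and C9, the substituted alkene carbon of the isopropenyl group. C2 bears one hydrogen and a double bond to O1, the only oxygen of the molecule. Beside N8, C9 bears a methyl group and a double bond to a methylene end. In the step, the new bond C9-O1 forms and N8-C9 breaks, and both of these bonds end on C9. N8-C2 rises to a double bond and C2-O1 drops to a single bond, and both of these bonds end on C2. The product is an imidate ester, an isomer of the reactant: O1 now bridges C2 and C9, C2 bears a double bond to N8, and N8 bears one hydrogen beside that double bond. In this class one molecule passes through the saddle point; level, geometries and harmonic frequencies: B3LYP-D3(BJ)/def2-SVP, gas phase; both barriers count from the minimum at the reactant end of the path. A barrier with zero-point energy is the electronic barrier plus the change in the energy that vibrations retain at absolute zero. With zero-point energy the barrier of this step reads 65.4 kcal/mol, in electronic energy 68.2 kcal/mol: they differ by the correction, -2.8 kcal/mol. In the 111 steps counted for this class the median correction is -2.5 kcal/mol, four in five from -2.8 kcal/mol to -1.6 kcal/mol; this step's correction lies at the lower end of that range. An estimate for a further step of the class: its electronic barrier with 2.5 kcal/mol taken off, give or take 0.9 kcal/mol; at least four counted steps in five bear that out. 68.2 kcal/mol less 2.5 kcal/mol leaves 65.7 kcal/mol; computed: 65.4 kcal/mol; the gap, 0.3 kcal/mol, lies inside the margin.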